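Which bonds have to be made and broken in `CCC/[C:2](=[CH:7]/[CH-:1][N+:10](C)=[CH2:5])[CH3:9]>>CCC[C:2](/[CH:7]=[CH:1]\[N:10](C)[CH3:5])=[CH2:9]`, and what stands on each side of the step?

As drawn, from left to right, this step is a [1,6] shift of hydrogen from a methyl group, cis to the dipole on the far carbon of the vinyl group, to the methylene end of a vinyl azomethine ylide, giving an N-methyl-1-aminodiene.

H9-C5 is the bond to make and H9-C9 the bond to break: H9 passes from C9 to C5, from one carbon to another. The reactant side is one molecule with two formal charges, a positive charge on N10 and a negative charge on C1, and it is neutral overall. C5 is the methylene end on N10, and N10 also bears a methyl group. C9 is a methyl carbon on C2, and C2 also bears a propyl group. The product side is also one molecule, and it carries no formal charge. In it C5 is a methyl group on N10, which is now an uncharged amine nitrogen on C1, and C9 is a methylene end. Two drawn double bonds give way to two others: C9-C2 rises to a double bond and C7-C1 rises to a double bond; C2-C7 drops to a single bond and N10-C5 drops to a single bond. C2 and N10 stand cis across C7-C1 in the product.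

Everything here is at B3LYP-D3(BJ)/def2-SVP in the gas phase, the geometries and harmonic frequencies too; the class is one in which one molecule becomes another; a reaction energy here is the product side's energy less the reactant side's, taken between the reactant and the product, each at its lowest located minimum. The correction of this step is +1.0 kcal/mol: its reaction energy is -19.1 kcal/mol in electronic energy and -18.1 kcal/mol with zero-point energy. With the count of molecules unchanged no vibration is won from free motion or lost to it; each vibration holds zero-point energy even at absolute zero, and the correction comes from how stiff the vibrations are on either side. Across all classes, over 17,607 computed steps in which one molecule becomes another (none larger than 26 non-hydrogen atoms), the middle one of the corrections is 0.0 kcal/mol; four in five stay between -0.9 kcal/mol and +1.9 kcal/mol; for a step whose class is not counted, that gives the rule by the count of molecules: the electronic reaction energy as it stands, margin 1.9 kcal/mol. Taken by itself, this class has 127 counted steps with a median correction of +1.0 kcal/mol, and +0.6 kcal/mol to +1.6 kcal/mol holds four in five; the step told here stands inside that range. On a further step of the class the estimate of the reaction energy with zero-point energy is its electronic reaction energy plus 1.0 kcal/mol, with a margin of 0.6 kcal/mol, that range's farthest reach from its median, which covers at least four in five of the counted steps; the two margins come from how far the corrections scatter; the error of the level itself is in neither; a class whose margin is over half of its median (0.6 kcal/mol on 1.0 kcal/mol) settles the correction's sign in four cases of five and leaves its size between +0.6 kcal/mol and +1.6 kcal/mol: the sign carries over, the amount does not. This step by the count of molecules: -19.1 kcal/mol unchanged, against -18.1 kcal/mol from the calculation, a gap of 1.0 kcal/mol, inside the count's margin of 1.9 kcal/mol. With the class's median, -19.1 kcal/mol plus 1.0 kcal/mol, the estimate for this step, -18.1 kcal/mol, meets the computed value to the tenth; here the class's rule comes nearer.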